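Let us start with what the forecaster could see, and what not. It saw the two drawn molecules, the list of bonds that change, the method and the medium. It saw no energy, no distance, no bond order from the calculation. Here is the whole step on the board: `C/[N+:2]([CH2-:8])=[CH:7]/C#N.COC(=O)[CH:4]=[CH2:5]>>COC(=O)[C@@H:4]1[CH2:8][N:2](C)[C@H:7](C#N)[CH2:5]1`. For names, partner A is `[CH2-:8]/[N+:2](C)=[CH:7]\C#N`, which bears N2, C7 and C8, and partner B is `[CH2:5]=[CH:4]C(=O)OC`, which bears C4 and C5. In partner A the positively charged N2 sits between two carbon ends: C8 is a plain methylene end with the formal negative charge, and C7 bears the cyano group. In partner B the double bond C5-C4 has C5 as its unsubstituted end, and C4 bears the ester group. C7-C5 forms and C8-C4 forms, so a five-membered ring closes, with the nitrogen in it. The shape we look at is the exo one, with partner B s-trans.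

Now the reasoning from the structures alone. The forecaster pictured one transition state in which both new bonds are made, though unequally. The forecaster reasoned that partner A would donate into the empty orbital of partner B, and that this orbital would be concentrated on the terminal carbon of the alkene. To the forecaster that carbon was open and electrophilic, so it expected the bond to it to be the shorter of the two. The contact at the ester-bearing carbon was expected to stay longer. The forecaster thought the cyano group would stabilise partner A and would cost some reactivity. Even so, a cycloaddition of this kind should, it argued, climb only to a low barrier. Both forming bonds should then still be long at the top, and the reactants should be only mildly distorted there, which the forecaster judged to mean an early transition state.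

We turn to the optimised saddle point and begin with geometry. At the cyano-bearing end we find a C7-C5 distance of 2.37 Å at the transition state. On that distance, the forecast of 2.15 Å for C7-C5 is 0.22 Å shorter than the calculated value. The other end of partner A shows a C8-C4 distance of 2.45 Å. The forecast of 2.35 Å for C8-C4 is 0.10 Å shorter than the calculated value and counts as a hit. The saddle point has a single imaginary frequency of 297i cm-1, and of the stretching of the two forming bonds in the imaginary mode, C7-C5 makes up 56%.

How far along are the bonds? A word on terms: by bond order is meant the Wiberg bond order in the IAO basis, by charge the IAO charge, at B3LYP-D3(BJ)/def2-SVP. With that settled, C7-C5 has made 29% of its change in bond order at the transition state, and C8-C4 has made 24% of its change in bond order. The old double bond of partner B appears as C5-C4 with a bond order of 1.59. For the pair of new bonds, on average the two forming bonds stand at 27% of their change in bond order. As to where the saddle point lies along the path, the blind forecast that the transition state would be early holds: the transition state is early.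

What of electron flow between the partners? In the frontier orbitals, the gap from the HOMO of partner A to the LUMO of partner B at B3LYP-D3(BJ)/def2-SVP, 3.8 eV, is smaller than the gap from the HOMO of partner B to the LUMO of partner A at B3LYP-D3(BJ)/def2-SVP, 6.2 eV. In the charges, partner A has given up 0.15 e of charge at the transition state.

Energy comes at the end, and we fix the convention before writing any value: barriers are counted from the separated molecules; unless something else is named they are given in electronic energy, in the gas phase, at PBE0-D3(BJ)/def2-TZVP//B3LYP-D3(BJ)/def2-SVP. The ring closure as a whole has a reaction energy in electronic energy between the separate, relaxed molecules of the two sides at PBE0-D3(BJ)/def2-TZVP//B3LYP-D3(BJ)/def2-SVP in the gas phase that comes to -60.5 kcal/mol. For the climb itself the calculation gives a -3.3 kcal/mol barrier in electronic energy above the separated molecules at PBE0-D3(BJ)/def2-TZVP//B3LYP-D3(BJ)/def2-SVP in the gas phase. Set beside that value, the blind forecast of 10.0 kcal/mol for the barrier in electronic energy above the separated molecules at PBE0-D3(BJ)/def2-TZVP//B3LYP-D3(BJ)/def2-SVP in the gas phase lies 13.3 kcal/mol over the calculated value.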